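Student: Which bonds have to be made and broken on the way across `CCOc1ccc(/[N:8]=[CH:3]/[C:1](C)=[N+:6]=[N-:2])cc1>>CCOc1ccc(-[n:8]2[cH:3][c:1](C)[n:6][n:2]2)cc1`?

Tutor: One bond has to be made, N8-N2, and the drawing marks no bond as broken outright; N8-C3, C3-C1 and C1-N6 change their drawn character instead. As drawn, from left to right, this step is a ring closure of an alpha-diazoimine to a 1,2,3-triazole. On the left stands `CCOc1ccc(/[N:8]=[CH:3]/[C:1](C)=[N+:6]=[N-:2])cc1`, one open-chain molecule. N8 is the imine nitrogen and bears the aryl group, a benzene ring with an ethoxy group para to N8. C3 is the imine carbon, with one hydrogen. C1 is the diazo carbon, with a methyl group. N6 is the central nitrogen of the diazo unit, formally positive, and N2 is its terminal nitrogen, formally negative. These five atoms run in an open chain in the order N8, C3, C1, N6, N2, with N8 and N2 at its two ends. On the right stands `CCOc1ccc(-[n:8]2[cH:3][c:1](C)[n:6][n:2]2)cc1`, again one molecule, with no formal charges. The product holds a five-membered ring. N8-N2 is the bond that closes it, joining the imine nitrogen to the terminal diazo nitrogen. N8-C3 and C1-N6, double bonds on the left, drop to single bonds in one Kekulé drawing of the ring, and C3-C1, a single bond on the left, rises to a double bond in that same drawing.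

Everything here is at B3LYP-D3(BJ)/def2-SVP in the gas phase, the geometries and harmonic frequencies too; the class is one in which one molecule becomes another; a reaction energy here is the product side's energy less the reactant side's, taken between the minima at the two ends of the path. A correction of +2.0 kcal/mol leads from this step's reaction energy of -21.7 kcal/mol in electronic energy to -19.7 kcal/mol with zero-point energy. Every vibration keeps some energy even at absolute zero, its zero-point energy; as many molecules leave as entered, and what changes is how stiff the vibrations are. Leaving the class aside and counting all 550 computed steps in which one molecule becomes another, none larger than 23 non-hydrogen atoms, the median correction is +0.3 kcal/mol, four in five from -1.0 kcal/mol to +2.1 kcal/mol; so a step of no known class is estimated by its electronic reaction energy unchanged, with 1.8 kcal/mol as the margin. Among 38 counted steps of this class the median correction is +2.0 kcal/mol; +2.0 kcal/mol to +2.2 kcal/mol holds four in five; this step's own correction lies at the lower end of that range. For a further step of the class: add 2.0 kcal/mol to its electronic reaction energy to obtain the one with zero-point energy; margin 0.2 kcal/mol (how far that range reaches from its median); such a margin covers the correction alone and says nothing of how accurate either reaction energy is. Worked on this step, the rule by the count of molecules keeps -21.7 kcal/mol; computed: -19.7 kcal/mol; 2.0 kcal/mol apart, outside the count's margin of 1.8 kcal/mol. The class's rule on this step: -21.7 kcal/mol plus 2.0 kcal/mol gives -19.7 kcal/mol, which is the computed value to the tenth; here the class's rule comes nearer.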